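Notes to self on the ketene step. The forecaster thought of a cycloaddition at first sight: the aldehyde carbonyl would add across the carbon-carbon double bond of the ketene and close a four-membered lactone ring. The reaction as drawn is `O=[C:3]=[CH:9]Cl.CC(C)OC[CH:4]=[O:7]>>CC(C)OC[C@@H:4]1[C@@H:9](Cl)[C:3](=O)[O:7]1`. Partner A is `O=[C:3]=[CH:9]Cl`, which bears C3 and C9, and partner B is `CC(C)OC[CH:4]=[O:7]`, which bears C4 and O7. In the drawn reactants C3 carries the ketene oxygen, C9 carries the chlorine, and C4 carries the isopropoxymethyl chain and is double-bonded to O7. Two bonds form, C9-C4 and C3-O7. C9-C3 drops to a single bond, and so does C4-O7.

Now the reasoning from the structures alone. The forecaster reasoned that C3 would be the electrophilic site because it stood between two cumulated double bonds and would carry a partial positive charge. The forecaster expected the oxygen lone pair to attack that carbon, with help from the chlorine on C9. The forecaster expected C3-O7 to be well advanced at the transition state. The forecaster reasoned that C9-C4 would stay long there, because it would join two roughly neutral carbons that had to twist into the ring plane, but was mistaken to call them roughly neutral: the aldehyde carbon C4 is partly positive, and C9 is the ketene's nucleophilic carbon. For the height of the climb, the forecaster argued that a bimolecular ring closure would give up translational and rotational freedom. The forecaster thought the electron-poor ketene would moderate the enthalpic part. The forecaster concluded that the transition state would be central, since one bond would be largely made and the other barely begun.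

On to the computed path. The path has a single stage.

Start with the new carbon-carbon contact. The optimised saddle point has C9-C4 at 2.36 Å at the transition state. The forecast of 2.40 Å for C9-C4 was 0.04 Å too long, which counts as a hit. The closed ring has C9-C4 at 1.54 Å at the product end of the path.

Then the carbon-oxygen contact. At the saddle point the structure shows C3-O7 at 1.77 Å at the transition state. The forecast of 1.85 Å for C3-O7 was 0.08 Å too long, which counts as a hit. The closed ring has C3-O7 at 1.37 Å at the product end of the path.

Energies next. Barriers are counted from the separated molecules; unless something else is named they are given in free energy (harmonic, 1 M), in the gas phase, at ωB97M-V/def2-TZVP//B3LYP-D3(BJ)/def2-SVP. Bending the two partners into their saddle-point shapes has a price, and the attraction between them pays part of it: the 18.3 kcal/mol of electronic energy to distort partner A, the 5.0 kcal/mol of electronic energy to distort partner B and the electronic interaction energy of -12.1 kcal/mol between them add up to the barrier of 11.2 kcal/mol in electronic energy above the separated molecules at B3LYP-D3(BJ)/def2-SVP in the gas phase.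

Which way does charge move? The frontier orbitals come into this. The gap from the HOMO of partner A to the LUMO of partner B at B3LYP-D3(BJ)/def2-SVP, 5.5 eV, is larger than the gap from the HOMO of partner B to the LUMO of partner A at B3LYP-D3(BJ)/def2-SVP, 4.7 eV. Bond orders are Wiberg bond orders in the IAO basis and charges are IAO charges, at B3LYP-D3(BJ)/def2-SVP. At the saddle point, partner A has taken up 0.06 e of charge at the transition state.

What does a continuum medium do to the electronic barrier? For the polar case, going from the gas phase to the SMD (solvation model based on density) continuum model of acetonitrile at B3LYP-D3(BJ)/def2-SVP, in electronic energy, moves the barrier, counted from the separated molecules, by 0.8 kcal/mol, which counts as about the same. For the nonpolar case, going from the gas phase to the SMD (solvation model based on density) continuum model of toluene at B3LYP-D3(BJ)/def2-SVP, in electronic energy, moves the barrier, counted from the separated molecules, by 0.1 kcal/mol, which counts as about the same.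

Back to free energy in the gas phase, the number worth remembering from these notes. On the geometries optimised at B3LYP-D3(BJ)/def2-SVP, the saddle point's and those of the minima on both sides, the barrier in free energy (harmonic, 1 M) above the separated molecules in the gas phase comes to 23.5 kcal/mol at B3LYP-D3(BJ)/def2-SVP, 28.5 kcal/mol at M06-2X/6-311+G(d,p), 26.4 kcal/mol at M06-2X/6-31G(d), 28.8 kcal/mol at M06-2X/def2-TZVP and 27.7 kcal/mol at ωB97M-V/def2-TZVP. The blind forecast of 36.0 kcal/mol for the barrier in free energy (harmonic, 1 M) above the separated molecules at ωB97M-V/def2-TZVP//B3LYP-D3(BJ)/def2-SVP in the gas phase was 8.3 kcal/mol too high. For the whole step the calculation gives a reaction energy in free energy (harmonic, 1 M) between the separate, relaxed molecules of the two sides at ωB97M-V/def2-TZVP//B3LYP-D3(BJ)/def2-SVP in the gas phase that comes to -25.1 kcal/mol.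

That leaves the look of the saddle point. The two new bonds show a bond order of 0.26 for C9-C4 at the transition state and a bond order of 0.44 for C3-O7. The two old double bonds stand at a bond order of 1.36 for C9-C3 and a bond order of 1.45 for C4-O7. Scaled against each bond's whole change, C9-C4 stands at 27% of its change in bond order, and C3-O7 stands at 42% of its change in bond order. On average the two forming bonds stand at 35% of their change in bond order. The blind forecast that the transition state would be central does not hold: the transition state is early.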